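`FC(F)(F)[C:6]1=[C:5](C(F)(F)F)[C@@:8]2(C3CC3)O[C@@H:7]1[CH:1]=[CH:9]2`

I start with what sits on the reacting atoms. C8 carries a cyclopropyl group. C7 carries a hydrogen. C5 and C6 each carry a trifluoromethyl group, and the two share a double bond. C1 and C9 share the other double bond. Six carbons, C5, C6, C7, C1, C9 and C8, form a ring. One oxygen bridges C7 and C8. That is the whole skeleton.

The step as drawn: `FC(F)(F)[C:6]1=[C:5](C(F)(F)F)[C@@:8]2(C3CC3)O[C@@H:7]1[CH:1]=[CH:9]2>>FC(F)(F)[C:6]#[C:5]C(F)(F)F.C1CC1[c:8]1o[cH:7][cH:1][cH:9]1`.

As drawn, from left to right, this step is a retro-Diels-Alder loss of an alkyne from a 7-oxanorbornadiene to a furan.

I read off the changes. Two bonds break: C8-C5 and C7-C6. C5 and C6 leave as the alkyne, with both trifluoromethyl groups. C8, the oxygen, C7, C1 and C9 stay behind as the furan ring. C8 keeps its cyclopropyl group.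

Now the expectations, from the structures alone. The forecaster reasoned that both electron pairs would return to pi systems at once. From that, one would expect a single stage with no intermediate. Adducts of this kind should be only modestly bound. The transition state should then be central, near the middle of the path. The forecaster reasoned that the cyclopropyl group would stabilize developing positive or radical character on C8, so C8-C5 should loosen ahead of C7-C6. The forecaster expected the electron-poor alkyne and the cyclopropyl group to lower the barrier somewhat.

That is the picture to test. I need energies now. Barriers are counted from the minimum at the reactant end of the path; unless something else is named they are given in electronic energy, in the gas phase, at B3LYP-D3(BJ)/def2-SVP. I need bond orders too. By bond order is meant the Wiberg bond order in the IAO basis.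

I take C8-C5 and C7-C6 as the bonds to watch. 25% into the stretch of the path in which the bonds change, the electronic energy at B3LYP-D3(BJ)/def2-SVP in the gas phase stands at 22.8 kcal/mol above the minimum at the reactant end of the path; C8-C5 is 2.05 Å long (bond order 0.60), C7-C6 is 1.71 Å long (0.79).

Where does the transition state lie? The transition state lies at 48% of the stretch of the path in which the bonds change. The blind forecast that the transition state would be central does not hold: the two breaking bonds have made 63% of their change in bond order at the transition state, on average: by that measure (under 40% early, over 60% late) it is late; where it lies on the way, in per cent of the stretch, is another measure.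

Do C8-C5 and C7-C6 change together or one after the other? C8-C5 is half changed at 34% of the stretch of the path in which the bonds change; C7-C6 is half changed at 45% of that stretch. The blind forecast that C8-C5 would change before C7-C6 along the path has the numbers leaning its way: they put C8-C5 ahead, though not by enough on every measure for a firm call.

Next, the shape of the profile. Regarding intermediates along the way, the forecast that the path would run in one stage holds: the path runs in one stage.

How high is the top of the climb? The calculation gives a barrier of 37.3 kcal/mol in electronic energy above the minimum at the reactant end of the path at ωB97M-V/def2-TZVP//B3LYP-D3(BJ)/def2-SVP in the gas phase. The path's own energies give a barrier of 31.1 kcal/mol in electronic energy above the minimum at the reactant end of the path at B3LYP-D3(BJ)/def2-SVP in the gas phase. The blind forecast of 27.0 kcal/mol for the barrier in electronic energy above the minimum at the reactant end of the path at B3LYP-D3(BJ)/def2-SVP in the gas phase came out 4.1 kcal/mol too low.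

The bonds to watch are again C8-C5 and C7-C6. 98% into the stretch of the path in which the bonds change, the electronic energy at B3LYP-D3(BJ)/def2-SVP in the gas phase stands at 22.2 kcal/mol above the minimum at the reactant end of the path; C8-C5 is 2.78 Å long (bond order 0.05), C7-C6 is 2.70 Å long (0.06).

At 98% of that stretch the path is not yet at its end: the energy there lies 5.9 kcal/mol above the minimum at the product end of the path. The step as a whole has a reaction energy in electronic energy between the minima at the two ends of the path at B3LYP-D3(BJ)/def2-SVP in the gas phase that comes to 16.3 kcal/mol.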